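`CC[c:4]1o[cH:7][cH:9][cH:3]1.C/[N:2]=[CH:6]/C1CC1`

An ethyl group sits on C4 of the furan ring and a hydrogen on C7, the two carbons bonded to the ring oxygen; in the partner, a methyl group sits on N2 and a cyclopropyl group on C6: `CC[c:4]1o[cH:7][cH:9][cH:3]1.C/[N:2]=[CH:6]/C1CC1>>CC[C@@:4]12O[C@@H:7]([CH:9]=[CH:3]1)[C@H:6](C1CC1)[N:2]2C`. Reading across the arrow, two bonds form, C7-C6 and C4-N2, and a six-membered ring closes through C4, C3, C9, C7, C6 and N2. C6-N2 drops to a single bond, C7-C9 and C3-C4 each drop to a single bond, and C9-C3 rises to a double bond. The ring oxygen stays bonded to C4 and C7 and ends as a bridge between them. C4 ends up carrying the ethyl group, that oxygen, C3 and N2, and C6 keeps its cyclopropyl group. The step drawn here, read from left to right, is a hetero-Diels-Alder reaction of a diene with a heterodienophile.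

How high is the barrier of this step? Is that height one number, or does it depend on which kind of energy is quoted? Where do the two ends of the path lie relative to each other?

Any height needs a convention: unless something else is named, barriers are counted from the separated molecules and given in electronic energy, in the gas phase, at ωB97M-V/def2-TZVP//B3LYP-D3(BJ)/def2-SVP. The transition state is the exo one, with the cyclopropyl group as the reference, and its reacting atoms form a ring of six. For this saddle point the calculation finds a barrier that comes to 26.7 kcal/mol above the separated molecules, in electronic energy at ωB97M-V/def2-TZVP//B3LYP-D3(BJ)/def2-SVP in the gas phase.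

That figure is the bare electronic one, and the same saddle point can be quoted in other kinds of energy. The zero-point correction comes first, with a barrier that comes to 28.0 kcal/mol above the separated molecules, in electronic energy with zero-point energy at ωB97M-V/def2-TZVP//B3LYP-D3(BJ)/def2-SVP in the gas phase. Next in the series stands a barrier that comes to 27.2 kcal/mol above the separated molecules, in enthalpy at ωB97M-V/def2-TZVP//B3LYP-D3(BJ)/def2-SVP in the gas phase. Free energy then brings a barrier that comes to 42.1 kcal/mol above the separated molecules, in free energy (harmonic, 1 atm) at ωB97M-V/def2-TZVP//B3LYP-D3(BJ)/def2-SVP in the gas phase.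

The treatment of low modes after Grimme gives each vibration an entropy between that of a harmonic oscillator and that of a free rotor, closer to the rotor the softer the vibration, while zero-point energy and enthalpy stay harmonic. With that treatment the saddle point shows a barrier that comes to 42.4 kcal/mol above the separated molecules, in free energy (low modes after Grimme, 1 atm) at ωB97M-V/def2-TZVP//B3LYP-D3(BJ)/def2-SVP in the gas phase. The last choice in the series is the standard state. Taken to the other standard state, the harmonic treatment gives a barrier that comes to 40.2 kcal/mol above the separated molecules, in free energy (harmonic, 1 M) at ωB97M-V/def2-TZVP//B3LYP-D3(BJ)/def2-SVP in the gas phase, and the treatment after Grimme gives a barrier that comes to 40.5 kcal/mol above the separated molecules, in free energy (low modes after Grimme, 1 M) at ωB97M-V/def2-TZVP//B3LYP-D3(BJ)/def2-SVP in the gas phase.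

What remains is the place where the path ends, at the product with its oxygen bridge. The step has a reaction energy of 2.1 kcal/mol between the minima at the two ends of the path, in electronic energy at ωB97M-V/def2-TZVP//B3LYP-D3(BJ)/def2-SVP in the gas phase. The path shows a reaction energy of 7.9 kcal/mol between the minima at the two ends of the path, in electronic energy at B3LYP-D3(BJ)/def2-SVP in the gas phase.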